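Start with what you can read off the two molecules as drawn. In `C1CC1[N+:8](=[CH2:6])[O-:2]` look at N8: it carries a cyclopropyl group, it is double-bonded to C6, and it is single-bonded to O2. You will find a formal plus charge on N8 and a formal minus charge on O2. C6 is a plain methylene end, with two hydrogens and no other group on it. Now the other molecule, `C[C:5](C)=[CH:1][N+](=O)[O-]`. Here C5 and C1 share the double bond. C5 carries two methyl groups and no hydrogen, while C1 carries one hydrogen and the nitro group.

Put the two side by side and you have the whole step: `C1CC1[N+:8](=[CH2:6])[O-:2].C[C:5](C)=[CH:1][N+](=O)[O-]>>C[C:5]1(C)[O:2][N:8](C2CC2)[CH2:6][C@@H:1]1[N+](=O)[O-]`.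

As drawn, from left to right, this step is a 1,3-dipolar cycloaddition of a nitrone to an alkene.

Go through the product atom by atom. C6 is now bonded to C1, and O2 is now bonded to C5, so two bonds form, C6-C1 and O2-C5. C6-N8 drops to a single bond. C1-C5 drops to a single bond as well. N8 keeps its cyclopropyl group, C5 keeps both methyl groups, and C1 keeps the nitro group. Follow the new ring round with your finger: O2, N8, C6, C1, C5 and back to O2. The drawn product holds a five-membered ring with one oxygen, one nitrogen and three carbons. The formal charges on N8 and O2 are gone in the product as drawn, and the nitro group keeps its own.

Two conventions for what comes next. The bond orders are of Wiberg's kind, in the IAO basis. The setting, unless another is named: electronic energy, B3LYP-D3(BJ)/def2-SVP, the gas phase, with a barrier measured from the complex of the two partners. The path computed for this step runs through the exo saddle point, though the endo one is lower in energy.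

Now follow the path from the reactant end, and keep your eye on the pair C6-C1 and the pair O2-C5: at 24% of the stretch of the path in which the bonds change, the electronic energy at B3LYP-D3(BJ)/def2-SVP in the gas phase is 8.4 kcal/mol above the complex of the two partners, with C6-C1 at 2.65 Å (bond order 0.08), O2-C5 at 2.29 Å (0.13).

Where does the transition state lie? The transition state lies at 54% of the stretch of the path in which the bonds change. Judged by how far the bond changes have come, the transition state is early.

How high is that saddle point? The climb comes out as a 13.9 kcal/mol barrier in electronic energy above the complex of the two partners at B3LYP-D3(BJ)/def2-SVP in the gas phase. Beside it stands a 15.4 kcal/mol barrier in electronic energy above the complex of the two partners at ωB97M-V/def2-TZVP//B3LYP-D3(BJ)/def2-SVP in the gas phase. Along the path the bonds change in one stage.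

Now return to C6-C1 and O2-C5: at 75% of the stretch of the path in which the bonds change, the electronic energy at B3LYP-D3(BJ)/def2-SVP in the gas phase is 7.5 kcal/mol above the complex of the two partners, with C6-C1 at 1.95 Å (bond order 0.66), O2-C5 at 1.75 Å (0.67).

The path goes on beyond the point at 75% of that stretch: the energy there is still 26.4 kcal/mol above the minimum at the product end of the path. The whole step has a -18.9 kcal/mol reaction energy in electronic energy between the minima at the two ends of the path at B3LYP-D3(BJ)/def2-SVP in the gas phase.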